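`[O:8]1[CH:3]=[N+:5]([CH2-:7])[CH2:1]1`

Look at the ring of five reacting atoms: C1, O8, C3, N5 and C7. In the reactant `[O:8]1[CH:3]=[N+:5]([CH2-:7])[CH2:1]1` four of them, O8, C3, N5 and C1, make up a four-membered ring as drawn, and C7 hangs outside it on N5 as a methylene group with a formal negative charge, next to the formal positive charge on N5. In the product `[O:8]=[CH:3][N:5]1[CH2:7][CH2:1]1` you find a three-membered ring of N5, C7 and C1, with a formyl group on N5.

Which bonds have to change? O8-C1 breaks. C7-C1 forms. As drawn, O8-C3 rises to a double bond, and the double bond between C3 and N5 becomes single.

Now the questions. How long are the two bonds at the saddle point? How far has each come? Does C7 keep its negative charge there?

The saddle point and the energies at B97-D3/def2-mSVP are those of the data set of Grambow, Pattanaik and Green: electronic energies with zero-point energy in the gas phase, each side as the set optimised it. The set checked that the motion of the imaginary mode fits the bonds that change and reports no path followed down from the saddle point. Bond orders (Wiberg, IAO basis) and IAO charges are ours, at B3LYP-D3(BJ)/def2-SVP on the set's geometries, as is any energy named at that level. The set lists the step the other way round, so the barrier at the set's level is counted from the set's energies of the saddle point and of the side told here as the reactant.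

Take the geometry to begin with. The optimised saddle point has lengths of 1.82 Å for O8-C1 and 2.40 Å for C7-C1 at the transition state. For scale, set beside these O8-C1 at 1.44 Å in the reactant and C7-C1 at 1.51 Å in the product.

What do the bond orders say? On the breaking bond, O8-C1 has made 33% of its change in bond order at the transition state. On the forming bond, C7-C1 has made 23% of its change in bond order. You can also take the two as a pair: on average the two forming and breaking bonds stand at 28% of their change in bond order. Which side does the saddle point look like? In the calculation the transition state is early.

And the charge on the methylene carbon? The charges come out as -0.40 e on C7 in the reactant and -0.52 e on C7 at the transition state.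

How high is the climb? The calculation gives a 16.9 kcal/mol barrier above the reactant. How do the two sides compare? The step has a reaction energy of -56.9 kcal/mol. And the way back? For the reverse reaction you get a reverse barrier above the product that comes to 73.8 kcal/mol.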